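The step to be discussed is `O=[C:5]=[C:3](F)F.CCC[C:2]#[C:7]C>>CCC[C:2]1=[C:7](C)[C:5](=O)[C:3]1(F)F`, and the drawing already shows what sits at each reacting atom: C3 carries two fluorine atoms, C5 carries the carbonyl oxygen and is doubly bonded to C3, C2 carries a propyl chain, and C7 carries a methyl group, with C2 and C7 joined by a triple bond. Partner A is `O=[C:5]=[C:3](F)F`, which bears C3 and C5, and partner B is `C[C:7]#[C:2]CCC`, which bears C2 and C7. The step drawn here, read from left to right, is a [2+2] cycloaddition of a ketene with an alkyne to a cyclobutenone. The drawn product holds a four-membered ring. C3-C2 and C5-C7 are the new bonds, and each joins a carbon of partner A to a carbon of partner B. The carbon bearing the two fluorine atoms thus meets the carbon bearing the propyl chain, while the carbonyl carbon meets the carbon bearing the methyl group. In the drawing, C3-C5 drops to a single bond, and the triple bond C7-C2 becomes a double bond.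

The structures leave several matters open. Do the two new bonds develop in concert, or does one of them move first? Where between reactant and product does the saddle point lie? Which partner gives electrons, and what does it cost to bend each partner into shape?

The saddle point, with a single imaginary frequency of 289i cm-1, has C3-C2 at 2.74 Å and C5-C7 at 1.95 Å at the transition state. To compare the bonds beyond their lengths, note that bond orders are Wiberg bond orders in the IAO basis and charges are IAO charges, at B3LYP-D3(BJ)/def2-SVP. The bond order of C3-C2 at the transition state, 0.07, is smaller than that of C5-C7, 0.35. In the same structure, the two drawn multiple bonds show C3-C5 with a bond order of 1.50 at the transition state and C7-C2 with a bond order of 2.38. How far has each new bond come? C3-C2 has made 7% of its change in bond order, and C5-C7 has made 33% of its change in bond order. Along the path C5-C7 changes before C3-C2. The motion across the saddle point carries the same distinction: of the stretching of the two forming bonds in the imaginary mode, C5-C7 makes up 95%. As for the overall course, the path has a single stage. The transition state is early, and the two forming bonds have made 20% of their change in bond order on average at the transition state.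

The direction of electron flow comes next. Partner B has given up 0.28 e of charge at the transition state, and partner A has taken up 0.28 e of charge at the transition state. The frontier orbitals offer two possible pairings between the partners. The gap from the HOMO of partner A to the LUMO of partner B at B3LYP-D3(BJ)/def2-SVP, 7.8 eV, is larger than the gap from the HOMO of partner B to the LUMO of partner A at B3LYP-D3(BJ)/def2-SVP, 4.0 eV.

Energies now enter the discussion, and unless something else is named, barriers are counted from the complex of the two partners and given in electronic energy with zero-point energy, in the gas phase, at ωB97M-V/def2-TZVP//B3LYP-D3(BJ)/def2-SVP. The cost of bending comes first. The electronic distortion energy of partner A at B3LYP-D3(BJ)/def2-SVP in the gas phase, 15.6 kcal/mol, is larger than that of partner B, 3.3 kcal/mol. Set against that cost, the calculation finds an electronic interaction energy of -21.3 kcal/mol between the two distorted partners at the transition state at B3LYP-D3(BJ)/def2-SVP in the gas phase.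

How high is the barrier? In the calculation, on the geometries optimised at B3LYP-D3(BJ)/def2-SVP, the saddle point's and those of the minima on both sides, the barrier in electronic energy with zero-point energy above the complex of the two partners in the gas phase comes to 4.5 kcal/mol at B3LYP-D3(BJ)/def2-SVP, 4.4 kcal/mol at B3LYP-D3(BJ)/def2-TZVP, 1.4 kcal/mol at PBE0-D3(BJ)/def2-TZVP, 6.6 kcal/mol at ωB97X-D/def2-TZVP and 6.3 kcal/mol at ωB97M-V/def2-TZVP.

Where does the step end? The optimised product ring has a C3-C2 distance of 1.52 Å at the product end of the path and a C5-C7 distance of 1.49 Å. For the step as a whole, the computed result is a reaction energy of -68.4 kcal/mol between the minima at the two ends of the path, in electronic energy with zero-point energy at ωB97M-V/def2-TZVP//B3LYP-D3(BJ)/def2-SVP in the gas phase.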